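Start with the two molecules as drawn. The first is `CC(C)/[CH:1]=[N+:9](\C)[CH2-:2]`. Its nitrogen N9 bears a formal positive charge and a methyl group, and it is double-bonded to C1. C1 carries one hydrogen and an isopropyl group. The other carbon neighbour that matters is C2, a bare methylene end with the formal negative charge. The second molecule is `CC[C:4]#[CH:3]`. Its triple bond runs between C3, which carries only a hydrogen, and C4, which carries an ethyl group. So each molecule brings one substituted reacting carbon and one unsubstituted one: C1 and C4 are substituted, C2 and C3 are not.

Which ends can meet? C1 and C2 must each bond to one carbon of the triple bond, and two pairings are open. One joins C1 to C3 and C2 to C4, the substituted carbon at the unsubstituted carbon: `CC(C)/[CH:1]=[N+:9](\C)[CH2-:2].CC[C:4]#[CH:3]>>CC[C:4]1=[CH:3][C@H:1](C(C)C)[N:9](C)[CH2:2]1`. The other joins C1 to C4 and C2 to C3, the substituted carbon at the substituted carbon: `CC(C)/[CH:1]=[N+:9](\C)[CH2-:2].CC[C:4]#[CH:3]>>CC[C:4]1=[CH:3][CH2:2][N:9](C)[C@H:1]1C(C)C`. On both paths C1-N9 drops to a single bond, C3-C4 ends as a double bond, and the formal charges are gone. Both products hold a five-membered ring made of C1, N9, C2, C3 and C4. They differ in the placing of the groups: `CC[C:4]1=[CH:3][C@H:1](C(C)C)[N:9](C)[CH2:2]1` has the isopropyl-bearing C1 and the ethyl-bearing C4 on either side of C3, whereas `CCC1=CCN(C)[C@H]1C(C)C` has these two carbons bonded directly to each other.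

Which pairing should have the lower barrier? From the structures one would expect two effects to point the same way. The forecaster reasoned that joining C1 to C4 would put the two largest substituents on neighbouring forming atoms. It reasoned that joining C1 to C3 would keep them apart. The forecaster argued, probably mistakenly, that the alkyl group on C1 would make that terminus the main donor site, a role more likely to fall to the unsubstituted C2. It thought, again probably mistakenly, that the ethyl group would push the larger lobe of the acceptor orbital toward C3, whereas in the usual picture an alkyl group shifts it toward the substituted carbon, C4. On its own premises, the forecaster judged that the best overlap would be C1 with C3. Both effects were thought to be modest. The forecaster expected that the substituted carbon at unsubstituted carbon path would have the lower barrier by a moderate margin.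

Unless something else is named, barriers are counted from the separated molecules and given in electronic energy, in the gas phase, at ωB97M-V/def2-TZVP//B3LYP-D3(BJ)/def2-SVP. On the ranking of the two paths, the blind forecast that the substituted carbon at unsubstituted carbon path would have the lower barrier holds: the barrier in electronic energy above the separated molecules at ωB97M-V/def2-TZVP//B3LYP-D3(BJ)/def2-SVP in the gas phase on the substituted carbon at substituted carbon path, 0.3 kcal/mol, is higher than that on the substituted carbon at unsubstituted carbon path, -0.9 kcal/mol. The blind forecast of 1.5 kcal/mol for the gap by which the substituted carbon at unsubstituted carbon path would lie below the other, both barriers taken in electronic energy above the separated molecules at ωB97M-V/def2-TZVP//B3LYP-D3(BJ)/def2-SVP in the gas phase, came out 0.3 kcal/mol too large, which counts as a hit.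

With both barriers in view, the substituted carbon at unsubstituted carbon path is favoured over the substituted carbon at substituted carbon path, of the paths computed. Put as one gap, the barrier in electronic energy above the separated molecules at ωB97M-V/def2-TZVP//B3LYP-D3(BJ)/def2-SVP in the gas phase of the substituted carbon at unsubstituted carbon path lies 1.2 kcal/mol below that of the substituted carbon at substituted carbon path.

What do the two transition states look like? At each one the reacting atoms form a ring of five atoms. Bond orders are Wiberg bond orders in the IAO basis, at B3LYP-D3(BJ)/def2-SVP. How far have the new bonds come? Where C1 meets C3, C1-C3 has covered 15% of the way to its product bond order at the transition state of the substituted carbon at unsubstituted carbon path, and C2-C4 has covered 16% of the way to its product bond order. At the transition state of the substituted carbon at unsubstituted carbon path, C2-C4 and C1-C3 are about equally far along. Where C1 meets C4, C1-C4 has covered 17% of the way to its product bond order at the transition state of the substituted carbon at substituted carbon path, and C2-C3 has covered 18% of the way to its product bond order. Across the pair of paths, the transition state is early in both paths, and the two paths are about the same in the mean share of their change in bond order that the two forming bonds have made and the synchronicity, all at the transition state.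

What about the two ring products at the end of each path? The reaction energy in electronic energy between the separate, relaxed molecules of the two sides at ωB97M-V/def2-TZVP//B3LYP-D3(BJ)/def2-SVP in the gas phase on the substituted carbon at substituted carbon path, -92.1 kcal/mol, and that on the substituted carbon at unsubstituted carbon path, -92.6 kcal/mol, are about the same.

One comparison of the two transition states remains: the barrier in electronic energy above the separated molecules at B3LYP-D3(BJ)/def2-SVP in the gas phase on the substituted carbon at substituted carbon path, -1.9 kcal/mol, is higher than that on the substituted carbon at unsubstituted carbon path, -3.0 kcal/mol.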